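In the reaction `C[N-:7][N+:9]#[C:3]C(F)(F)F.C[C:1]#[CH:4]>>C[n:7]1[n:9][c:3](C(F)(F)F)[c:1](C)[cH:4]1`, a trifluoromethyl group sits on C3 and a methyl group on N7 of the nitrile imine `C[N-:7][N+:9]#[C:3]C(F)(F)F`, while the alkyne `[CH:4]#[C:1]C` has a methyl group on C1 and a hydrogen on C4. As drawn, from left to right, this step is a 1,3-dipolar cycloaddition of a nitrile imine to an alkyne. The nitrile imine is an open chain of three heavy atoms, C3, N9 and N7: C3 is triply bonded to N9, N9 carries the formal positive charge, and N7 carries the formal negative charge. In the alkyne, C1 and C4 are the two ends of the triple bond. Two bonds form, C3-C1 and N7-C4, and each end of the chain takes one end of the alkyne. The methyl-bearing carbon C1 bonds to the carbon that holds the trifluoromethyl group, and the hydrogen-bearing carbon C4 bonds to the methylated nitrogen. The product is a pyrazole, a five-membered ring with no formal charges, in which the trifluoromethyl and methyl groups on C3 and C1 stand on neighbouring ring carbons. Both barriers are electronic energies in the gas phase, counted from the separated molecules, on geometries from B3LYP-D3(BJ)/def2-SVP. 10.8 kcal/mol at B3LYP/def2-SVP, 5.0 kcal/mol at B3LYP-D3(BJ)/def2-SVP: this step's barrier moves by -5.8 kcal/mol between the two. Over 112 steps of the class, computed alike, that change has a median of -6.0 kcal/mol; its middle eight tenths run from -7.6 kcal/mol to -4.8 kcal/mol: this step lies inside that span. For a next step computed alike expect the barrier at B3LYP-D3(BJ)/def2-SVP within 1.6 kcal/mol of its barrier at B3LYP/def2-SVP plus the class's median: of the steps counted, eight of ten or more bear that out. This step's own barriers, 10.8 kcal/mol at B3LYP/def2-SVP and 5.0 kcal/mol at B3LYP-D3(BJ)/def2-SVP, differ by 5.8 kcal/mol; adding the median gives 4.8 kcal/mol and leaves 0.2 kcal/mol: within the allowance. This step belongs to the 112 steps counted.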